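`C/[CH:6]=[CH:5]/N.C[NH:4][CH:3]=O`

An amino group sits on C5 and a methyl group on C6 in the reaction `C/[CH:6]=[CH:5]/N.C[NH:4][CH:3]=O>>C[CH:6]([CH:5](N)[CH:3]=O)[NH:4]C`. The steps of one class all share one pattern of changing bonds between the same elements; in this step a carbon-carbon bond forms, a carbon-nitrogen bond forms, a carbon-nitrogen bond breaks and a carbon-carbon double bond becomes a single bond; the members are steps that start from two molecules, taken from a public data set and computed anew. The sorting looks at the changing bonds and at which of them share an atom, at nothing beyond in the molecules; the members hold up to 10 non-hydrogen atoms.

What are the two molecules? One is `C/[CH:6]=[CH:5]/N`, an alkene with a carbon-carbon double bond between C5 and C6; each of these two atoms bears one hydrogen. The other is `C[NH:4][CH:3]=O`, a formamide with a methyl group on nitrogen: C3 bears one hydrogen and a doubly bonded oxygen, N4 bears one hydrogen and the methyl group, and N4-C3 is its amide bond. Neither molecule carries a formal charge as drawn.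

Which atoms react, and which bonds change between them? The reacting nitrogen is N4; the amino nitrogen on C5 stands outside the four reacting atoms, which are C3, N4, C5 and C6. C3-C5 forms and N4-C6 forms. N4-C3 breaks, and C5-C6 drops to a single bond, all in the same step. At the saddle point, these four reacting atoms make up a ring of four atoms.

What is new in the product? In `C[NH:4][CH:6](C)[CH:5](N)[CH:3]=O`, the new bonds are C3-C5 and N4-C6. C5 now bears the amino group, a hydrogen and C3, which has become an aldehyde carbon. C6 now bears the methyl group, a hydrogen and N4, which has become an amine nitrogen.

The two barriers told here count from the separated molecules; in this class two molecules meet at the saddle point; all at B3LYP-D3(BJ)/def2-SVP, geometries and harmonic frequencies too, as ideal gases at 298.15 K and 1 atm each. Three terms lead from the electronic barrier to the free energy of activation: zero-point energy, thermal enthalpy, and minus the temperature times the entropy, each as a change. In free energy the barrier of this step reads 68.8 kcal/mol, in electronic energy 54.4 kcal/mol: they differ by the correction, +14.4 kcal/mol. Taken alone the entropy term amounts to +14.2 kcal/mol; joining two freely moving molecules into one unit at the saddle point trades translation and rotation for vibration. 210 of this class's steps give a median correction of +14.1 kcal/mol; their middle four fifths span +12.6 kcal/mol to +15.5 kcal/mol; the step told here lies inside that range. An estimate for a further step of the class: its electronic barrier and 14.1 kcal/mol on top, give or take 1.5 kcal/mol; at least four counted steps in five bear that out. This step's own sum, 68.5 kcal/mol, misses the computed 68.8 kcal/mol by 0.3 kcal/mol: inside the margin.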